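Which bonds have to be made and broken in `CC(C)(C)[C:8]#[N+:7][CH-:2][C:3](C)=[O:6]>>CC(C)(C)[c:8]1[o:6][c:3](C)[cH:2][n:7]1`? One new bond forms, C8-O6, and the drawing marks none as broken. Look at what changes around it: C3-O6 drops to a single bond, C2-C3 rises to a double bond, and C8-N7, a triple bond on the left, becomes a bond of the ring on the right. The product carries a five-membered ring, with the tert-butyl group on C8 and the methyl group on C3.

The step drawn here, read from left to right, is a ring closure of a C-acyl nitrile ylide to an oxazole.

Where do the structures come from? The saddle point and the minima on both sides were optimised at B3LYP-D3(BJ)/def2-SVP in the gas phase, and every other level you meet today is a single point on those structures. Two questions lie open. How high is the barrier to closing C8-O6? And how far do the barrier and the reaction energy differ from level to level?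

One convention before any number: energies are given in electronic energy at B3LYP-D3(BJ)/def2-SVP in the gas phase, unless something else is named, and a barrier is counted from the reactant at its lowest located minimum. At the level of the structures themselves, the closure faces a 1.4 kcal/mol barrier in electronic energy above the reactant at its lowest located minimum at B3LYP-D3(BJ)/def2-SVP in the gas phase. Across the whole step you have a reaction energy in electronic energy between the separate, relaxed molecules of the two sides at B3LYP-D3(BJ)/def2-SVP in the gas phase that comes to -40.0 kcal/mol.

Now change one thing in the name of the level. What do you get with the correction term taken away? You get a 2.1 kcal/mol barrier in electronic energy above the reactant at its lowest located minimum at B3LYP/def2-SVP//B3LYP-D3(BJ)/def2-SVP in the gas phase. Beside it stands a reaction energy in electronic energy between the separate, relaxed molecules of the two sides at B3LYP/def2-SVP//B3LYP-D3(BJ)/def2-SVP in the gas phase that comes to -39.7 kcal/mol. Set against B3LYP-D3(BJ)/def2-SVP, B3LYP/def2-SVP//B3LYP-D3(BJ)/def2-SVP moves the barrier, counted from the reactant at its lowest located minimum, by 0.7 kcal/mol, which counts as about the same, both in electronic energy in the gas phase.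

Next, keep the correction term and change the basis set. The step now shows a 0.9 kcal/mol barrier in electronic energy above the reactant at its lowest located minimum at B3LYP-D3(BJ)/6-31G(d)//B3LYP-D3(BJ)/def2-SVP in the gas phase. Its partner is a reaction energy in electronic energy between the separate, relaxed molecules of the two sides at B3LYP-D3(BJ)/6-31G(d)//B3LYP-D3(BJ)/def2-SVP in the gas phase that comes to -41.3 kcal/mol. Set against B3LYP-D3(BJ)/def2-SVP, B3LYP-D3(BJ)/6-31G(d)//B3LYP-D3(BJ)/def2-SVP moves the barrier, counted from the reactant at its lowest located minimum, by 0.5 kcal/mol, which counts as about the same, both in electronic energy in the gas phase.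

Three levels remain, each with a different functional in its name. Keep the basis set once more and you find a 1.4 kcal/mol barrier in electronic energy above the reactant at its lowest located minimum at PBE0-D3(BJ)/def2-SVP//B3LYP-D3(BJ)/def2-SVP in the gas phase. With it comes a reaction energy in electronic energy between the separate, relaxed molecules of the two sides at PBE0-D3(BJ)/def2-SVP//B3LYP-D3(BJ)/def2-SVP in the gas phase that comes to -46.4 kcal/mol. Set against B3LYP-D3(BJ)/def2-SVP, PBE0-D3(BJ)/def2-SVP//B3LYP-D3(BJ)/def2-SVP moves the barrier, counted from the reactant at its lowest located minimum, by 0.0 kcal/mol, which counts as about the same, both in electronic energy in the gas phase.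

What about a new functional and a new basis set at once? One such level has a 1.4 kcal/mol barrier in electronic energy above the reactant at its lowest located minimum at M06-2X/6-311+G(d,p)//B3LYP-D3(BJ)/def2-SVP in the gas phase. For the whole step it has a reaction energy in electronic energy between the separate, relaxed molecules of the two sides at M06-2X/6-311+G(d,p)//B3LYP-D3(BJ)/def2-SVP in the gas phase that comes to -46.2 kcal/mol. Set against B3LYP-D3(BJ)/def2-SVP, M06-2X/6-311+G(d,p)//B3LYP-D3(BJ)/def2-SVP moves the barrier, counted from the reactant at its lowest located minimum, by 0.0 kcal/mol, which counts as about the same, both in electronic energy in the gas phase.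

The last level again changes both parts of the name. Here you read a 1.3 kcal/mol barrier in electronic energy above the reactant at its lowest located minimum at ωB97X-D/def2-TZVP//B3LYP-D3(BJ)/def2-SVP in the gas phase. Across the step you read a reaction energy in electronic energy between the separate, relaxed molecules of the two sides at ωB97X-D/def2-TZVP//B3LYP-D3(BJ)/def2-SVP in the gas phase that comes to -45.1 kcal/mol. Set against B3LYP-D3(BJ)/def2-SVP, ωB97X-D/def2-TZVP//B3LYP-D3(BJ)/def2-SVP moves the barrier, counted from the reactant at its lowest located minimum, by 0.1 kcal/mol, which counts as about the same, both in electronic energy in the gas phase.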